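I look at the drawing first: `COC(=O)[N-:9][N+:6](C)=[CH2:5].c1cc([C:4]#[CH:1])co1>>COC(=O)[N:9]1[N:6](C)[CH2:5][C:4](c2ccoc2)=[CH:1]1`. N9 carries the negative charge and an acyl group. N6 carries the positive charge and a methyl group. C5 is the methylene end. On the partner, C4 bears the furan ring and C1 is the terminal carbon. Two bonds form: C5-C4 and N9-C1. In the product C4 and C1 share a double bond, inside a five-membered ring, and the C5-N6 double bond has become a single bond.

The second dipole is `[CH2:5]=[N+:6](C)[N-:9]C(=O)CC`. I compare it with the first and find one change: the methoxy group on the carbonyl becomes an ethyl group. That group sits on the carbonyl carbon, and the carbonyl carbon sits on N9, an atom that gains a bond.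

Now the forecast from the structures. The forecaster reasoned that the ethyl group would leave a strongly withdrawing carbonyl on N9. It thought the methoxy group would give its lone pair to the carbonyl and make a weaker acceptor. The forecaster expected the lone pair on N9 to be held less tightly in the methoxy member. The forecaster argued that the barrier should respond mainly to the availability of that lone pair. It expected the methoxy member to have the lower barrier. It reasoned that the effect must pass through one carbonyl, and it expected that to keep the gap between the members in check.

The setting, unless another is named: electronic energy, ωB97M-V/def2-TZVP//B3LYP-D3(BJ)/def2-SVP, the gas phase, with a barrier measured from the separated molecules. The blind forecast that the methoxy member would have the lower barrier holds: the barrier in electronic energy above the separated molecules at ωB97M-V/def2-TZVP//B3LYP-D3(BJ)/def2-SVP in the gas phase for the methoxy member, 7.7 kcal/mol, is lower than that for the ethyl member, 14.3 kcal/mol. As for the size of the effect, the blind forecast of 1.2 kcal/mol for the gap by which the methoxy member would lie below the other, both barriers taken in electronic energy above the separated molecules at ωB97M-V/def2-TZVP//B3LYP-D3(BJ)/def2-SVP in the gas phase, came out 5.4 kcal/mol too small. Going from one member to the other, the barrier in electronic energy above the separated molecules at ωB97M-V/def2-TZVP//B3LYP-D3(BJ)/def2-SVP in the gas phase of the ethyl member lies 6.6 kcal/mol above that of the methoxy member.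

Now I go to the transition states. By bond order is meant the Wiberg bond order in the IAO basis, at B3LYP-D3(BJ)/def2-SVP. The changed group sits on the carbonyl attached to N9. The next bond to ask about is N9-C1. The calculation has N9-C1 at 2.17 Å at the transition state of the methoxy member, and beside it N9-C1 at 2.20 Å at the transition state of the ethyl member. Then I turn to the other new bond. The optimised structures have C5-C4 at 2.36 Å at the transition state of the methoxy member, and beside it C5-C4 at 2.33 Å at the transition state of the ethyl member.

How evenly do the two bonds move? N9-C1 and C5-C4 are about equally far along at the transition state of the methoxy member, and at the transition state of the ethyl member, N9-C1 and C5-C4 are about equally far along. The two members are about the same in the share of its change in bond order that C5-C4 has made and the share of its change in bond order that N9-C1 has made, all at the transition state. On the position along the path, the transition state is early in both members.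

I follow the step to its end, the closed ring. There the reaction energy in electronic energy between the separate, relaxed molecules of the two sides at ωB97M-V/def2-TZVP//B3LYP-D3(BJ)/def2-SVP in the gas phase for the ethyl member, -64.6 kcal/mol, is higher than that for the methoxy member, -67.9 kcal/mol.

One pair of barriers remains for me to check. The barrier in electronic energy above the separated molecules at B3LYP-D3(BJ)/def2-SVP in the gas phase for the methoxy member, 2.8 kcal/mol, is lower than that for the ethyl member, 9.6 kcal/mol.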